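Here is the step on our board, `c1csc([C:5]#[N+:8][O-:9])c1.C[C:6]1=[CH:2]C1>>C[C@@:6]12C[C@@H:2]1[C:5](c1cccs1)=[N:8][O:9]2`, and the bonds we have to make are C5-C2 and O9-C6. No bond breaks outright. In the drawing, C5-N8 is a triple bond on the left and a double bond on the right, and C2-C6 drops to a single bond. The thiophene ring stays on C5, and the methyl group stays on C6. C2 and C6 sit in a three-membered ring from start to finish. As drawn, from left to right, this step is a 1,3-dipolar cycloaddition of a nitrile oxide to an alkene. At the transition state, the reacting atoms form a ring of five atoms.

What we want to settle is what we mean when we say "the barrier" of this one saddle point. How high is it? Which kind of energy do we quote, and from which zero do we count?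

Let us fix a convention before we write anything down: what follows is electronic energy at ωB97M-V/def2-TZVP on geometries from B3LYP-D3(BJ)/def2-SVP in the gas phase, with each barrier counted from the separated molecules, wherever nothing else is named. On that footing, the step has a 9.7 kcal/mol barrier at ωB97M-V/def2-TZVP//B3LYP-D3(BJ)/def2-SVP in the gas phase, in electronic energy, above the separated molecules.

Now we walk through the kinds of energy, one at a time. Zero-point energy is the vibrational energy that a molecule keeps even in its lowest vibrational state. With that term included, we write a 10.3 kcal/mol barrier at ωB97M-V/def2-TZVP//B3LYP-D3(BJ)/def2-SVP in the gas phase, in electronic energy with zero-point energy, above the separated molecules. Enthalpy is next on the board, and there the step has a 9.9 kcal/mol barrier at ωB97M-V/def2-TZVP//B3LYP-D3(BJ)/def2-SVP in the gas phase, in enthalpy, above the separated molecules.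

Free energy comes after that, and we arrive at a 22.3 kcal/mol barrier at ωB97M-V/def2-TZVP//B3LYP-D3(BJ)/def2-SVP in the gas phase, in free energy (harmonic, 1 atm), above the separated molecules. We can also follow that shift on the geometry side of the calculation: the barrier, counted from the separated molecules, rises by 12.6 kcal/mol when free energy (harmonic, 1 atm) takes the place of electronic energy at B3LYP-D3(BJ)/def2-SVP in the gas phase. Giving the low modes their own treatment brings us to a 23.1 kcal/mol barrier at ωB97M-V/def2-TZVP//B3LYP-D3(BJ)/def2-SVP in the gas phase, in free energy (low modes after Grimme, 1 atm), above the separated molecules. Then we move the standard state, and the harmonic treatment gives us a 20.4 kcal/mol barrier at ωB97M-V/def2-TZVP//B3LYP-D3(BJ)/def2-SVP in the gas phase, in free energy (harmonic, 1 M), above the separated molecules. With the low modes treated as well, we reach a 21.2 kcal/mol barrier at ωB97M-V/def2-TZVP//B3LYP-D3(BJ)/def2-SVP in the gas phase, in free energy (low modes after Grimme, 1 M), above the separated molecules.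

So far every count has started from the separated molecules. Our two molecules also meet in a complex, and that minimum at the reactant end of the path is a second place to start. From there, the step shows a 14.3 kcal/mol barrier at ωB97M-V/def2-TZVP//B3LYP-D3(BJ)/def2-SVP in the gas phase, in electronic energy, above the complex of the two partners. For the free energy from that same start, we write a 16.5 kcal/mol barrier at ωB97M-V/def2-TZVP//B3LYP-D3(BJ)/def2-SVP in the gas phase, in free energy (harmonic, 1 M), above the complex of the two partners.

How far apart do the two zeros lie? Counted from the complex of the two partners the barrier in electronic energy at B3LYP-D3(BJ)/def2-SVP in the gas phase is 6.2 kcal/mol higher than counted from the separated molecules. The depth of the complex is no sharp number here: in a double-zeta basis close partners borrow each other's basis functions, and that lowers both the complex and the transition state by a few kcal/mol against the separated molecules.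

Where does the step lead? It leads to `C[C@@]12C[C@@H]1C(c1cccs1)=NO2`. We note a -62.4 kcal/mol reaction energy at B3LYP-D3(BJ)/def2-SVP in the gas phase, in electronic energy, between the minima at the two ends of the path. The calculation ends on a -71.8 kcal/mol reaction energy at ωB97M-V/def2-TZVP//B3LYP-D3(BJ)/def2-SVP in the gas phase, in electronic energy, between the minima at the two ends of the path.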